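The bonds to be made and broken stand in the labelled reaction `COC(=O)[C:1]([C:4](C(=O)C(F)(F)F)=[CH2:8])=[N+:9]=[N-:2]>>COC(=O)[C:1]1=[C:4](C(=O)C(F)(F)F)[CH2:8][N:2]=[N:9]1`. One bond forms: C8-N2. No bond breaks outright, and no atom enters or leaves, so the product is an isomer of the reactant. C4-C1 rises to a double bond. C8-C4 and C1-N9 each drop to a single bond. N9-N2 is drawn as a double bond on both sides.

Which atoms have to meet? The reactant is an open chain of five atoms, read as N2, N9, C1, C4, C8. N2 is the end of the diazo group and bears the formal negative charge. N9 is the middle atom of that group and bears the formal positive charge. C8 is the methylene end at the other side of the chain, joined by a double bond to C4. The two ends of the chain are N2 and C8, so a bond between them closes a ring.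

What do the substituents do in the drawing? C1 carries the methyl ester group, and C4 carries the trifluoroacetyl group. Neither group takes part in the bond changes as drawn: each stays on its carbon from reactant to product.

What does the product look like? It is a ring of five atoms, with no formal charges left. N2 and N9 stand side by side in the ring, joined by their double bond. N9 stays bonded to C1, and the ring double bond runs between C1 and C4. C8 keeps its two hydrogens and stands between C4 and N2.

How many steps lie between the two? The calculation has this closure as one step, with one saddle point between reactant and product. How high is that saddle point?

Each number in a solvent rests on single points at the gas-phase geometries, in electronic energy at B3LYP-D3(BJ)/def2-SVP, and is set against the gas phase; the barrier is counted from the minimum at the reactant end of the path; up to 0.5 kcal/mol counts as about the same. The calculation gives the ring closure a barrier of 28.5 kcal/mol in the gas phase.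

Acetonitrile raises the barrier by 0.6 kcal/mol in the conductor-like model and lowers it by 0.3 kcal/mol in SMD: the second counts as about the same as in the gas phase. Toluene raises the barrier by 0.3 kcal/mol in the conductor-like model and lowers it by 0.3 kcal/mol in SMD: both count as about the same as in the gas phase. In the conductor-like model the barrier comes out about the same in acetonitrile and in toluene: 0.3 kcal/mol apart.

By charge is meant the IAO charge. The labelled atoms are C1, C4 and C8 of the carbon chain and N9 and N2 of the diazo group: C8-N2 forms, C4-C1 rises to a double bond, C8-C4 and C1-N9 each drop to a single bond, and N9-N2 is drawn double on both sides. Signs aside, the labelled atoms bear 0.26 e less charge at the transition state than at the reactant end of the path. Of every 100 steps computed alike whose labelled atoms bear over 0.10 e less charge, signs aside, at the transition state, acetonitrile in the conductor-like model lowers the barrier in 31, leaves it about the same in 35 and raises it in 34: this step is one of the 34 with the higher barrier; in SMD acetonitrile leaves this step's barrier about the same.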